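`COC(=O)[N-:5]/[N+:3](C)=[N:9]/C.COC(=O)[CH:6]=[CH2:7]`

The question is what this step joins and cuts, atom by atom, and what margin its computed result carries over to a further step of its class.

In the drawing, N5 bears a methoxycarbonyl group, N3 and N9 each bear a methyl group, C6 bears a methoxycarbonyl group and one hydrogen, and C7 is a methylene end: `COC(=O)[N-:5]/[N+:3](C)=[N:9]/C.COC(=O)[CH:6]=[CH2:7]>>COC(=O)[N:5]1[N:3](C)[N:9](C)[C@H:6](C(=O)OC)[CH2:7]1`.

The step drawn here, read from left to right, is a 1,3-dipolar cycloaddition of an azimine to an alkene.

On the left stand two molecules. The azimine `C/[N:9]=[N+:3](\C)[N-:5]C(=O)OC` is an open chain of three nitrogens, N5, N3 and N9, with N3 in the middle; N5 has a formal negative charge, N3 has a formal positive charge, and N3 is drawn with a double bond to N9. The alkene `[CH2:7]=[CH:6]C(=O)OC` has its double bond between C6 and C7.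

On the right stands one molecule, `COC(=O)[C@@H:6]1[CH2:7][N:5](C(=O)OC)[N:3](C)[N:9]1C`, a five-membered ring that runs N5, N3, N9, C6, C7 and back to N5, with no formal charge on any atom. Two bonds are new. N9-C6 forms between the methyl-bearing end of the nitrogen chain and the alkene carbon that holds the methoxycarbonyl group. N5-C7 forms between the methoxycarbonyl-bearing end of the chain and the methylene carbon. N9-N3 drops to a single bond, and C6-C7 drops to a single bond; neither pair of atoms comes apart. C6 is drawn as a stereocentre in the product, its four partners being N9, C7, the methoxycarbonyl group and a hydrogen.

All energies are electronic energies in the gas phase; reaction energies are differences between the separate, relaxed molecules of the two sides; the geometries come from B3LYP-D3(BJ)/def2-SVP and stay the same at both levels. This step's reaction energy reads -33.6 kcal/mol at B3LYP/def2-SVP and -41.9 kcal/mol at B3LYP-D3(BJ)/def2-SVP: a shift of -8.3 kcal/mol. For this class (232 counted steps), the median shift is -9.4 kcal/mol, with eight of ten between -10.9 kcal/mol and -7.8 kcal/mol; among those counted, this step lies inside that span. On a further step of the class, the estimate of the reaction energy at B3LYP-D3(BJ)/def2-SVP is the value at B3LYP/def2-SVP less 9.4 kcal/mol, usually to within 1.6 kcal/mol, that span's farthest reach from its median; the margin tells how well the one level can stand in for the other in this class, not how accurate either is. Applied to this step, the rule turns -33.6 kcal/mol into -43.0 kcal/mol (less 9.4 kcal/mol), where B3LYP-D3(BJ)/def2-SVP gives -41.9 kcal/mol; 1.1 kcal/mol apart, inside the margin.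

How often such an estimate holds was counted on some computed cases of the class; for further cases it may hold less often.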